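The alkene `COC(=O)O[CH:3]=[CH2:1]` has two different ends. C3 bears one hydrogen and the oxygen of a methyl carbonate group, while C1 is a methylene end with two hydrogens and nothing else. Its partner `[N-:9]=[N+:5]=[O:8]` is nitrous oxide, a chain of three atoms with N5 in the middle, N9 at one end and O8 at the other. N5 carries the formal positive charge and N9 the formal negative one.

Which atom goes to which carbon? Two bonds form on either route, and the reactants allow two pairings. In the path named substituted carbon at nitrogen, O8-C1 and N9-C3 are the new bonds: `[N-:9]=[N+:5]=[O:8].COC(=O)O[CH:3]=[CH2:1]>>COC(=O)O[C@H:3]1[N:9]=[N:5][O:8][CH2:1]1`. In the path named substituted carbon at oxygen, O8-C3 and N9-C1 are the new bonds: `[N-:9]=[N+:5]=[O:8].COC(=O)O[CH:3]=[CH2:1]>>COC(=O)O[C@@H:3]1[O:8][N:5]=[N:9][CH2:1]1`. The products are `COC(=O)O[C@@H:3]1[CH2:1][O:8][N:5]=[N:9]1` and `COC(=O)O[C@H:3]1[CH2:1][N:9]=[N:5][O:8]1`, in that order, and each is a five-membered ring. On both paths O8-N5 drops to a single bond, and so does the carbon-carbon bond C1-C3.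

Which pairing should have the lower barrier? The forecaster reasoned that N9 would be the electrophilic end of nitrous oxide and that O8 would be only weakly electrophilic. It reasoned that the oxygen on C3 would push electron density onto C1 and that C3 would be able to carry positive charge. The favourable pairing should then be N9 with C1, with O8 closing onto C3. The forecaster thought that the product side would help too, with C3 bonded to two oxygens. On the other path N9 would have to bond to the substituted C3 while O8 would attack C1. Charge would then build on C1 with no group to stabilise it, and that mismatch should cost energy in a polarised transition state. The forecaster expected that the substituted carbon at oxygen path would have the lower barrier and also guessed the size of the gap.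

The setting, unless another is named: electronic energy, ωB97M-V/def2-TZVP//B3LYP-D3(BJ)/def2-SVP, the gas phase, with a barrier measured from the separated molecules. The blind forecast that the substituted carbon at oxygen path would have the lower barrier holds: the barrier in electronic energy above the separated molecules at ωB97M-V/def2-TZVP//B3LYP-D3(BJ)/def2-SVP in the gas phase on the substituted carbon at nitrogen path, 33.2 kcal/mol, is higher than that on the substituted carbon at oxygen path, 28.2 kcal/mol. As to the size of the difference, the blind forecast of 4.0 kcal/mol for the gap by which the substituted carbon at oxygen path would lie below the other, both barriers taken in electronic energy above the separated molecules at ωB97M-V/def2-TZVP//B3LYP-D3(BJ)/def2-SVP in the gas phase, came out 1.0 kcal/mol too small, which counts as a hit.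

How far have the new bonds come at each transition state? At each of them the reacting atoms form a ring of five atoms. Bond orders are Wiberg bond orders in the IAO basis and charges are IAO charges, at B3LYP-D3(BJ)/def2-SVP. One saddle point has lengths of 2.03 Å for O8-C1 and 2.02 Å for N9-C3 at the transition state of the substituted carbon at nitrogen path. Along that route, the transition state of the substituted carbon at nitrogen path is central. The other saddle point has lengths of 2.12 Å for O8-C3 and 1.97 Å for N9-C1 at the transition state of the substituted carbon at oxygen path. Here N9-C1 is further along than O8-C3 at the transition state of the substituted carbon at oxygen path, and the transition state of the substituted carbon at oxygen path is early.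

What does the fork come to in energy? The barrier in electronic energy above the separated molecules at ωB97M-V/def2-TZVP//B3LYP-D3(BJ)/def2-SVP in the gas phase of the substituted carbon at nitrogen path lies 5.0 kcal/mol above that of the substituted carbon at oxygen path. On these barriers, the substituted carbon at oxygen path is favoured over the substituted carbon at nitrogen path, of the paths computed. The geometry optimisation has barriers of its own, and the barrier in electronic energy above the separated molecules at B3LYP-D3(BJ)/def2-SVP in the gas phase on the substituted carbon at nitrogen path, 28.1 kcal/mol, is higher than that on the substituted carbon at oxygen path, 22.9 kcal/mol.

And the two rings themselves? The reaction energy in electronic energy between the separate, relaxed molecules of the two sides at ωB97M-V/def2-TZVP//B3LYP-D3(BJ)/def2-SVP in the gas phase on the substituted carbon at nitrogen path, -10.3 kcal/mol, is higher than that on the substituted carbon at oxygen path, -16.3 kcal/mol.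

What differs in the charges at the two saddle points? The terminal oxygen is the atom to look at. The charge on O8 at the transition state of the substituted carbon at oxygen path, -0.31 e, is more negative than that at the transition state of the substituted carbon at nitrogen path, -0.26 e. Does the charge on O8 go along with the barrier here?

In this pair the lower barrier in electronic energy above the separated molecules at ωB97M-V/def2-TZVP//B3LYP-D3(BJ)/def2-SVP in the gas phase goes with the more negative charge on O8 at the transition state.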